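`C=[C:2](C)[N+:6](=C)/C([O-])=[N:9]/O`

Let us draw the ring in which everything happens. It has four atoms: C2, N6, the carbon that carries the oxide oxygen, and N9. In the reactant `C=[C:2](C)[N+:6](=C)/C([O-])=[N:9]/O` three of its sides are already bonds. C2, the inner carbon of the isopropenyl group, is attached to N6; N6 is attached to the oxide-bearing carbon; that carbon is doubly bonded to N9, which carries the hydroxyl group. N6 has a formal positive charge and a methylene group on a double bond, and the oxygen has the formal negative charge.

Now the product, `C=[C:2](C)[N:9](O)C(=O)[N:6]=C`. The isopropenyl group stands on N9, the central carbon is drawn as a carbonyl, its double bond to N9 has become single, N6 keeps its methylene group, and the formal charges are gone. Two bonds carry the change. N9-C2 forms, which closes the fourth side of the ring. C2-N6 breaks, which opens the side opposite the central carbon. In effect C2 moves from one nitrogen to the other across that carbon.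

What is open? Where on the path does the transition state lie, and how high is it? How do the two bonds at C2 stand there? And does one of them change ahead of the other, or do they go as a pair?

We need conventions to read what comes: barriers are counted from the minimum at the reactant end of the path; unless something else is named they are given in electronic energy, in the gas phase, at B3LYP-D3(BJ)/def2-SVP, and the bond orders are of Wiberg's kind, in the IAO basis.

We walk from the reactant end and stop where the energy tops out, looking at C2 between its two nitrogens. The calculation gives that the transition state lies at 30% of the stretch of the path in which the bonds change. At that place we look at both distances from C2: 30% into the stretch of the path in which the bonds change, the electronic energy at B3LYP-D3(BJ)/def2-SVP in the gas phase stands at 40.0 kcal/mol above the minimum at the reactant end of the path; N9-C2 is 1.88 Å long (bond order 0.46), C2-N6 is 1.75 Å long (0.58). For the height, the calculation gives a 40.0 kcal/mol barrier in electronic energy above the minimum at the reactant end of the path at B3LYP-D3(BJ)/def2-SVP in the gas phase. With the second functional on the same geometry it gives a 41.4 kcal/mol barrier in electronic energy above the minimum at the reactant end of the path at ωB97M-V/def2-TZVP//B3LYP-D3(BJ)/def2-SVP in the gas phase.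

Next, the question of sequence. As the calculation has it, along the path N9-C2 and C2-N6 change together.

What remains is the product end. There we look at whether C2 has settled on N9, how much distance separates it from N6, and where the energy stands against the starting minimum. The calculation finds that 99% into the stretch of the path in which the bonds change, the electronic energy at B3LYP-D3(BJ)/def2-SVP in the gas phase stands at -11.7 kcal/mol above the minimum at the reactant end of the path; N9-C2 is 1.45 Å long (bond order 0.96), C2-N6 is 2.56 Å long (0.01).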